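`C[C:4]1(C)[C:7](=O)[NH:8][CH:1]1O`

In step 1 C4-C7 and C1-N8 break. What that leaves behind can be read off the drawing of the reactant, `CC1(C)C(=O)NC1O`, written with labels as `C[C:4]1(C)[C:7](=[O:9])[NH:8][CH:1]1O`. The molecule holds one ring of four members. Its members are C1, C4, C7 and N8, bonded around as C4 to C7, C7 to N8, N8 to C1 and C1 to C4. C4 carries two methyl groups. C7 is a carbonyl carbon whose oxygen, O9, stands outside the ring. N8 bears one hydrogen, and C1 bears a hydrogen and a hydroxyl group. The two breaking bonds share no atom and lie on opposite sides of the ring. With them gone, the ring divides into two fragments of two ring atoms each: C4 with C1, and C7 with N8. Each of these atoms has lost one neighbour, and the drawn products make up for it within each fragment: C4-C1 rises to a double bond, and N8-C7 rises to a double bond. The side that results holds two molecules, `CC(C)=CO` and `N=C=O`, with labels `C[C:4](C)=[CH:1]O` and `[O:9]=[C:7]=[NH:8]`. In the enol, C4 keeps its two methyl groups and C1 its hydroxyl group and hydrogen. In isocyanic acid, C7 stands between N8 and O9 with a double bond to each, and N8 keeps its hydrogen. No ring is left on this side.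

Between the two sides stands one picture, the saddle point, in which the reacting atoms form a ring of four atoms. How far apart are the two pairs of atoms there? The optimised structure has lengths of 1.78 Å for C4-C7 and 2.43 Å for C1-N8 at the saddle point of step 1. How much bonding remains in each pair? For the terms used from here on, by bond order is meant the Wiberg bond order in the IAO basis, by charge the IAO charge, at B3LYP-D3(BJ)/def2-SVP on the data set's geometries. The calculation finds C4-C7 with a bond order of 0.57 at the saddle point of step 1 and C1-N8 with a bond order of 0.11. The other two bonds of the ring appear as C4-C1 with a bond order of 1.23 and N8-C7 with a bond order of 1.59. Where does the charge sit on the four atoms? The carbon-nitrogen pair carries 0.26 e on C1 and -0.63 e on N8. The carbon-carbon pair carries -0.06 e on C4 and 0.42 e on C7.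

An atom keeps its label through the whole chain. Among like atoms of a molecule, which one carries a label on is our convention, no finding.

In step 2 C4-C7 and C1-O9 form. The reactants of this step are the two molecules just drawn. By its label, C4 is the dimethyl-substituted carbon of the double bond in `C[C:4](C)=[CH:1]O` and C1 the carbon with the hydroxyl group; C7 is the central carbon of `[NH:8]=[C:7]=[O:9]` and O9 its oxygen. Each new bond joins one atom of the enol to one atom of isocyanic acid. The four atoms named close a ring, and each of the two double bonds inside it gives up its second bond: C4-C1 drops to a single bond, and C7-O9 drops to a single bond. The product is `[H]/N=C1/O[C@@H](O)C1(C)C`, with labels `[H]/[N:8]=[C:7]1/[O:9][C@@H:1](O)[C:4]1(C)C`. It is one molecule with one ring of four members. Its members are C7, O9, C1 and C4. N8 stands outside this ring, doubly bonded to C7 and bearing its hydrogen. C1 now has four different neighbours, namely O9, the hydroxyl oxygen, C4 and a hydrogen, and the drawing fixes its configuration; it also fixes the geometry at the carbon-nitrogen double bond.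

At the saddle point of this step the reacting atoms form a ring of four atoms. What distances do the two forming bonds show? The computed geometry gives lengths of 1.77 Å for C4-C7 and 2.19 Å for C1-O9 at the saddle point of step 2. How much bonding is there in each? The bond orders put C4-C7 with a bond order of 0.59 beside C1-O9 with a bond order of 0.16. The other two bonds of the ring stand as C4-C1 with a bond order of 1.16 and C7-O9 with a bond order of 1.43. The charges on the carbon-oxygen pair are 0.27 e on C1 and -0.56 e on O9. Those on the carbon-carbon pair are -0.08 e on C4 and 0.41 e on C7.

From the first structure to the last, by the labels: C1-O9 is there at the end and was not at the start; C1-N8 was there at the start and is not at the end; C4-C7 breaks and forms again on the way. What do the atoms do between the three pictures of each step? And how high do the two saddle points stand?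

All energies here are electronic energies, without zero-point or thermal corrections, at B3LYP-D3/TZVP in the gas phase; a barrier counts from the side before its step, each molecule optimised on its own. The energies are the RGD1 data set's own, at B3LYP-D3/TZVP; the set tied each saddle point to its reaction by a trained classifier and reports no path followed from any of them at a DFT level; bond orders and charges are ours, at B3LYP-D3(BJ)/def2-SVP on its geometries. Each step is an entry of its own in the data set; we have joined them: one entry's product side is the next entry's reactant side, and its energies in the two entries agree within 0.05 kcal/mol. Whether a molecule would take this road, the numbers do not say. In kcal/mol, with the starting molecule at zero: step 1 climbs 36.1 to 36.1 and ends at 8.3; step 2 climbs 41.1 to 49.4 and ends at 12.3. On how such a height is made up: the products of step 1 lie 8.3 kcal/mol above the starting molecule; step 2's barrier is 41.1 kcal/mol; so its saddle point lies 49.4 kcal/mol above the starting molecule. The highest point of this chain is the saddle point of step 2, 49.4 kcal/mol above the starting molecule. The largest rise from a point of this chain to a later saddle point is 49.4 kcal/mol, from the starting molecule to the saddle point of step 2. This chain ends 12.3 kcal/mol above the starting molecule. For the two molecules in the middle of the chain, from the products of step 1 the way back is lower than the way on: 27.8 kcal/mol back over step 1's saddle point, 41.1 kcal/mol on over step 2's. The largest barrier is step 2's, 41.1 kcal/mol; the largest rise, 49.4 kcal/mol, runs from the starting molecule to step 2's saddle point; both end at that saddle point: judged by electronic energy, no step of this chain is called the slowest.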